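`O=[C:8]=[CH:4]F.CC(C)(C)OC[CH:9]=[O:3]>>CC(C)(C)OC[C@H:9]1[C@@H:4](F)[C:8](=O)[O:3]1`

`O=[C:8]=[CH:4]Cl.CC(C)(C)OC[CH:9]=[O:3]>>CC(C)(C)OC[C@H:9]1[C@@H:4](Cl)[C:8](=O)[O:3]1`

One class holds both reactions shown: taken from left to right as drawn, either one is a [2+2] cycloaddition of a ketene with a carbonyl compound to a beta-lactone.

One swap separates the two reactions: the fluoro member has fluorine where the chloro member has chlorine. Each left-hand side holds two separate molecules, a ketene and an aldehyde. In the ketene, C8 is double-bonded to its own oxygen and to C4, and C4 carries the halogen and a hydrogen. In the aldehyde, which both members share, C9 is double-bonded to O3 and bears a methylene with a tert-butoxy group on it. Each right-hand side is one molecule with a four-membered ring, a beta-lactone. Round that ring the atoms run C4, C8, O3, C9. Two bonds are new on the right-hand side, in both members: C4-C9 and C8-O3. Drawn double on the left, C4-C8 drops to a single bond, and so does C9-O3. The changed group sits directly on C4 on both sides: on the left on a ketene carbon, on the right on a ring carbon bonded to C8 and C9. C4 is one of the atoms whose bonds change.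

Right-hand side less left-hand side, taken between the separate, relaxed molecules of the two sides: that is either member's reaction energy; what is compared throughout is the electronic reaction energy in the gas phase; reactants and products keep the structures optimised at B3LYP-D3(BJ)/def2-SVP, at whichever level their energy is computed; two reaction energies within 1.0 kcal/mol of each other are too close to call; otherwise the more negative one is named as the lower.

At B3LYP/def2-SVP the fluoro member shows a reaction energy of -42.8 kcal/mol, the chloro member one of -34.5 kcal/mol: a difference of 8.3 kcal/mol, and the fluoro member lies lower.

At B3LYP-D3(BJ)/def2-SVP, -46.6 kcal/mol is computed as the reaction energy of the fluoro member, -39.8 kcal/mol as that of the chloro member; the fluoro member's reaction energy is the lower of the two, by 6.8 kcal/mol.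

Subtracting the fluoro member's reaction energy from the chloro member's gives the energy of a formal exchange: the chloro member's reaction forwards, the fluoro member's backwards.

Putting B3LYP-D3(BJ)/def2-SVP in place of B3LYP/def2-SVP shifts the fluoro member's reaction energy by -3.8 kcal/mol and the chloro member's by -5.3 kcal/mol; the difference reads +8.3 kcal/mol at B3LYP/def2-SVP and +6.8 kcal/mol at B3LYP-D3(BJ)/def2-SVP and so changes by 1.5 kcal/mol.

For this class the count runs over 461 pairs, which draw on 357 reactions: a reaction energy shifts by 5.4 kcal/mol in the median, a difference by 0.9 kcal/mol (sizes only); eight in ten differences change by 1.5 kcal/mol at most; of 396 pairs with a lower member at B3LYP/def2-SVP, that member is still the lower at B3LYP-D3(BJ)/def2-SVP in 379, the other one in none, and the call is too close in 17; this pair is part of that count.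

On a further pair from this class, the difference at B3LYP-D3(BJ)/def2-SVP can be put equal to the one at B3LYP/def2-SVP, a rule that is off by 1.5 kcal/mol or less eight times out of ten; the ranking is kept in 379 of 396 ranked pairs; single reaction energies are shifted at least twice as much, 5.4 kcal/mol against 0.9 kcal/mol in the median; whether either level is right in itself, these counts do not say.

This pair: a change of 1.5 kcal/mol in the difference, within the 1.5 kcal/mol that covers eight pairs in ten; the ranking is the same both times: the fluoro member lies lower at B3LYP/def2-SVP and at B3LYP-D3(BJ)/def2-SVP.

How often such an estimate holds was counted on some computed cases of the class; for further cases it may hold less often.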